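In `COC(=O)c1ccc([C@@H:8]2[CH:11]=[CH:7][CH2:9][CH:5]=[CH:3]2)cc1>>COC(=O)c1ccc(-[c:8]2[cH:11][cH:7][cH:9][cH:5][cH:3]2)cc1.[H][H]`, the reacting atoms carry the following groups: C8 bears one hydrogen, H8, and a benzene ring with the methyl ester group at its para position, while C9 bears two hydrogens, one of them called H9 here, and no other group. The step drawn here, read from left to right, is a loss of dihydrogen from a cyclohexa-1,4-diene to an arene. The reactant is a methyl benzoate with a six-membered carbocycle on the para carbon. Going round that carbocycle, the atoms run C8, C11, C7, C9, C5, C3 and back to C8. C8 and C9 are its two saturated carbons, and C11-C7 and C5-C3 are its two drawn double bonds. Each of C11, C7, C5 and C3 carries one hydrogen and no substituent. Two bonds break: H8-C8 and C9-H9. One bond forms: H8-H9, which joins the hydrogens taken from C8 and C9 and gives dihydrogen, the second product. C8-C11, C8-C3, C7-C9 and C9-C5, drawn single in the reactant, gain double-bond character. C11-C7 and C5-C3, drawn double in the reactant, become bonds of the new benzene ring. The main product is a biaryl, with the new benzene ring joined through C8 to the ring that holds the ester group. C8 now bears no hydrogen, and C9 bears one. The ester group and its ring are drawn the same on both sides of the arrow. Gas phase, electronic energies, barriers from the reactant at its lowest located minimum; the geometries come from B3LYP-D3(BJ)/def2-SVP. From M06-2X/def2-TZVP to ωB97M-V/def2-TZVP this step's barrier goes from 49.0 kcal/mol to 48.7 kcal/mol: by -0.3 kcal/mol. Over 73 steps of the class, computed alike, that change has a median of -0.7 kcal/mol; its middle eight tenths run from -0.9 kcal/mol to -0.4 kcal/mol: this step lies over the upper end of that span. For a next step of this class computed alike: add the class's median to the barrier at M06-2X/def2-TZVP and allow for 0.3 kcal/mol: so near the sum came to the barrier at ωB97M-V/def2-TZVP in eight of ten or more of these steps. For this step the sum did not come within the allowance: 48.3 kcal/mol, 0.4 kcal/mol from its barrier at ωB97M-V/def2-TZVP.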